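Two bonds have to break in `CCc1ccccc1-[c:8]1[n:3][n:5][n:6](C)[n:9]1>>CCc1ccccc1[C:8]#[N+:9][N-:6]C.[N:3]#[N:5]`: C8-N3 and N6-N5, both of them bonds of the ring. The step drawn here, read from left to right, is a loss of dinitrogen from a 2-substituted tetrazole to a nitrile imine. The reactant, `CCc1ccccc1-[c:8]1[n:3][n:5][n:6](C)[n:9]1`, holds a five-membered ring of one carbon and four nitrogens, running C8, N3, N5, N6, N9 and back to C8. C8 is the one ring carbon, and it carries a phenyl ring; the phenyl position next to that attachment point bears an ethyl group. N6 carries a methyl group and has N5 and N9 as its ring neighbours. N3 and N5 are bonded to each other and bear no substituent. Cutting C8-N3 and N6-N5 releases the N3 and N5 pair as a unit, `[N:3]#[N:5]`, with a triple bond between N3 and N5. One molecule gives two. The other product, `CCc1ccccc1[C:8]#[N+:9][N-:6]C`, is an open chain: C8 bears the ethylphenyl group and a triple bond to N9, N9 bears a formal positive charge, and N6 bears a formal negative charge and the methyl group. In this class one molecule passes through the saddle point; level, geometries and harmonic frequencies: B3LYP-D3(BJ)/def2-SVP; an ideal gas, 298.15 K, 1 atm; barriers count from the reactant at its lowest located minimum. The Gibbs free energy of activation is the electronic barrier plus the changes in zero-point energy and thermal enthalpy, plus the entropy term, which is minus the temperature times the change in entropy. This step's barrier goes from 42.4 kcal/mol in electronic energy to 37.9 kcal/mol in free energy: by -4.5 kcal/mol. A lone molecule gives up neither its translation nor much of its rotation on the way up, so the entropy term stays small: -1.4 kcal/mol. 274 steps counted for the class: a median correction of -4.7 kcal/mol, four in five between -5.1 kcal/mol and -4.1 kcal/mol; this step's correction lies inside that range. Once 4.7 kcal/mol was taken off, the electronic barrier came within the margin, 0.6 kcal/mol, of the barrier in free energy in at least four of five counted steps; estimate a further step likewise. For this step the median correction gives 37.7 kcal/mol, the computed barrier 37.9 kcal/mol: a gap of 0.2 kcal/mol, inside the margin.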